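Take the reaction as drawn, `N#Cc1cn[nH:8][c:1](=[O:6])c1.[OH2:7]>>N#Cc1cn[n:8][c:1]([OH:6])c1.[OH2:7]`, and look at the atoms that react. The ring has six atoms, with two nitrogens side by side. N8 carries H8, and its ring neighbour C1 carries the carbonyl oxygen O6. A cyano group sits on a ring carbon, one carbon away from C1. The second molecule, `[OH2:7]`, brings O7 with H7 on it. What has to change? H8-N8 breaks and H8-O7 forms, O7-H7 breaks and O6-H7 forms, and C1-O6 drops to a single bond. As drawn, from left to right, this step is a tautomerisation by a 1,3-proton shift over one relay molecule.

How high is the barrier for all this? And is it one number or several? Unless something else is named, barriers are counted from the separated molecules and given in electronic energy, in a conductor-like polarizable continuum model of water, at ωB97M-V/def2-TZVP//B3LYP-D3(BJ)/ma-def2-SVP (with p functions on hydrogen); the geometries were optimised in that medium too. The saddle point of this step has a barrier that comes to 13.3 kcal/mol in electronic energy above the separated molecules at ωB97M-V/def2-TZVP//B3LYP-D3(BJ)/ma-def2-SVP (with p functions on hydrogen) in a conductor-like polarizable continuum model of water.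

Now keep the same saddle point and walk through the kinds of energy, one at a time. What happens once you leave the bare electronic energy? With the zero-point term you reach a barrier that comes to 11.7 kcal/mol in electronic energy with zero-point energy above the separated molecules at ωB97M-V/def2-TZVP//B3LYP-D3(BJ)/ma-def2-SVP (with p functions on hydrogen) in a conductor-like polarizable continuum model of water. Enthalpy brings a barrier that comes to 10.2 kcal/mol in enthalpy above the separated molecules at ωB97M-V/def2-TZVP//B3LYP-D3(BJ)/ma-def2-SVP (with p functions on hydrogen) in a conductor-like polarizable continuum model of water. And free energy? The harmonic treatment gives a barrier that comes to 21.5 kcal/mol in free energy (harmonic, 1 atm) above the separated molecules at ωB97M-V/def2-TZVP//B3LYP-D3(BJ)/ma-def2-SVP (with p functions on hydrogen) in a conductor-like polarizable continuum model of water. Treat the low modes after Grimme and you have a barrier that comes to 21.7 kcal/mol in free energy (low modes after Grimme, 1 atm) above the separated molecules at ωB97M-V/def2-TZVP//B3LYP-D3(BJ)/ma-def2-SVP (with p functions on hydrogen) in a conductor-like polarizable continuum model of water.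

What about the standard state? A standard state is the fixed concentration or pressure at which each species is counted when its free energy is stated. Switch it, and the harmonic treatment gives a barrier that comes to 19.6 kcal/mol in free energy (harmonic, 1 M) above the separated molecules at ωB97M-V/def2-TZVP//B3LYP-D3(BJ)/ma-def2-SVP (with p functions on hydrogen) in a conductor-like polarizable continuum model of water. The Grimme treatment then gives a barrier that comes to 19.8 kcal/mol in free energy (low modes after Grimme, 1 M) above the separated molecules at ωB97M-V/def2-TZVP//B3LYP-D3(BJ)/ma-def2-SVP (with p functions on hydrogen) in a conductor-like polarizable continuum model of water.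

Does the level of theory move the number? Hold the geometries fixed and look: on the geometries optimised at B3LYP-D3(BJ)/ma-def2-SVP (with p functions on hydrogen), the saddle point's and those of the minima on both sides, the barrier in electronic energy above the separated molecules in a conductor-like polarizable continuum model of water comes to 12.1 kcal/mol at B3LYP-D3(BJ)/ma-def2-SVP (with p functions on hydrogen), 12.5 kcal/mol at B3LYP-D3(BJ)/def2-TZVP, 10.4 kcal/mol at PBE0-D3(BJ)/def2-TZVP, 15.2 kcal/mol at ωB97X-D/def2-TZVP and 13.3 kcal/mol at ωB97M-V/def2-TZVP.

And the medium? Begin with the one the geometries were optimised in. Going from the gas phase to a conductor-like polarizable continuum model of water at B3LYP-D3(BJ)/ma-def2-SVP (with p functions on hydrogen), both on the geometries optimised in a conductor-like polarizable continuum model of water, in electronic energy, raises the barrier, counted from the separated molecules, by 6.5 kcal/mol. For a second medium, going from the gas phase to a conductor-like polarizable continuum model of acetonitrile at B3LYP-D3(BJ)/ma-def2-SVP (with p functions on hydrogen), both on the geometries optimised in a conductor-like polarizable continuum model of water, in electronic energy, raises the barrier, counted from the separated molecules, by 6.4 kcal/mol. For a third, going from the gas phase to a conductor-like polarizable continuum model of dichloromethane at B3LYP-D3(BJ)/ma-def2-SVP (with p functions on hydrogen), both on the geometries optimised in a conductor-like polarizable continuum model of water, in electronic energy, raises the barrier, counted from the separated molecules, by 5.8 kcal/mol.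

Where does the step lead? The step has a reaction energy that comes to 7.6 kcal/mol in electronic energy between the minima at the two ends of the path at B3LYP-D3(BJ)/ma-def2-SVP (with p functions on hydrogen) in a conductor-like polarizable continuum model of water. The path shows a reaction energy that comes to 5.6 kcal/mol in electronic energy between the minima at the two ends of the path at ωB97M-V/def2-TZVP//B3LYP-D3(BJ)/ma-def2-SVP (with p functions on hydrogen) in a conductor-like polarizable continuum model of water.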